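I start with what is drawn. Propene, `[CH3:2][CH:9]=[CH2:4]`, is the same in both reactions. Its partner is an imine, `C=C[N:5]=[CH2:3]` in the vinyl member and `O=C[N:5]=[CH2:3]` in the formyl member. The group that varies sits directly on N5, an atom that takes a new bond. C3 is one atom further from it.

I list the bond changes. C4-N5 forms. H2-C3 forms. C2-H2 breaks. The reacting atoms form a ring of six atoms at the transition state. The products are `C=CCN(C)C=C` and `C=CCN(C)C=O`.

What would one say from the structures alone? The forecaster reasoned that the formyl group pulls electron density away from the nitrogen and makes the imine a better partner for the alkene end. It reasoned that the carbonyl group would take up the lone-pair density that builds on the nitrogen along the path. The forecaster thought that the vinyl group spreads its conjugation over four atoms and dilutes the electrophilic character at the nitrogen. The formyl member was expected to have the lower barrier, by a clear margin.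

Now I need energies, and a convention for them: unless something else is named, an energy here is an electronic energy at ωB97M-V/def2-TZVP on geometries from B3LYP-D3(BJ)/def2-SVP in the gas phase, and a barrier is counted from the complex of the two partners. On which member: the blind forecast that the formyl member would have the lower barrier holds: the barrier in electronic energy above the complex of the two partners at ωB97M-V/def2-TZVP//B3LYP-D3(BJ)/def2-SVP in the gas phase for the vinyl member, 39.9 kcal/mol, is higher than that for the formyl member, 34.3 kcal/mol. As for the size of the gap, the blind forecast of 6.0 kcal/mol for the gap by which the formyl member would lie below the other, both barriers taken in electronic energy above the complex of the two partners at ωB97M-V/def2-TZVP//B3LYP-D3(BJ)/def2-SVP in the gas phase, came out 0.4 kcal/mol too large, which counts as a hit. I commit to the computed difference: the barrier in electronic energy above the complex of the two partners at ωB97M-V/def2-TZVP//B3LYP-D3(BJ)/def2-SVP in the gas phase of the formyl member lies 5.6 kcal/mol below that of the vinyl member.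

Next I go to the two saddle points. One note beforehand: the bond orders are of Wiberg's kind, in the IAO basis and the charges are IAO charges, at B3LYP-D3(BJ)/def2-SVP. The varied group stands on N5. I ask about C4-N5 at once. In the optimised structures, C4-N5 at the transition state of the vinyl member, 1.66 Å, is shorter than that bond at the transition state of the formyl member, 1.77 Å. Within each member, at the transition state of the vinyl member, C4-N5 is further along than H2-C3, and at the transition state of the formyl member, H2-C3 is less advanced than C4-N5. For the hydrogen on its way, at the transition state of the vinyl member, C2-H2 and H2-C3 are about equally far along, and at the transition state of the formyl member, C2-H2 and H2-C3 are about equally far along. On the position along the path, the transition state is early in both members.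

Then the charges on the imine atoms. At the nitrogen, the charge on N5 at the transition state of the formyl member, -0.17 e, is more negative than that at the transition state of the vinyl member, -0.09 e. At the carbon that receives H2, the charge on C3 at the transition state of the vinyl member, -0.23 e, is more negative than that at the transition state of the formyl member, -0.20 e. I set aside the rest: the two members are about the same in the C2-H2 distance, the charge on H2, the charge on C2 and the charge on C4, all at the transition state.

Where does each step end? The calculation finds that the reaction energy in electronic energy between the minima at the two ends of the path at ωB97M-V/def2-TZVP//B3LYP-D3(BJ)/def2-SVP in the gas phase for the formyl member, -27.6 kcal/mol, is lower than that for the vinyl member, -16.5 kcal/mol.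

One quantity is left. And the H2-C3 distance at the transition state, beside the barrier?

In this pair the lower barrier in electronic energy above the complex of the two partners at ωB97M-V/def2-TZVP//B3LYP-D3(BJ)/def2-SVP in the gas phase goes with the shorter H2-C3 distance at the transition state.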